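Two bonds have to break in `O=[c:2]1[o:4][c:6](-c2ccc(C3OCCO3)o2)[n:9][s:8]1>>O=[C:2]=[O:4].c1cc([C:6]#[N+:9][S-:8])oc1C1OCCO1`: C6-O4 and S8-C2. As drawn, from left to right, this step is a loss of carbon dioxide from a 1,3,4-oxathiazol-2-one to a nitrile sulfide.

The reactant `O=[c:2]1[o:4][c:6](-c2ccc(C3OCCO3)o2)[n:9][s:8]1` is built on a five-membered ring that runs through C2, O4, C6, N9 and S8 and closes back on C2. C2 is the carbonyl carbon of that ring: it is bonded to O4 and S8, and it carries an exocyclic oxygen that has no label. C6 stands between O4 and N9, and its third partner outside the ring is a furan ring, attached through a carbon next to the furan oxygen. The other carbon next to that oxygen bears a dioxolane ring, joined through the carbon that lies between the two dioxolane oxygens. N9 links C6 to S8, and S8 has two ring neighbours, N9 and C2.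

With C6-O4 and S8-C2 gone, the ring opens into two separate molecules, and no atom on the product side has a bonding partner that it lacked in the reactant. One product is carbon dioxide, `O=[C:2]=[O:4]`, in which C2 holds O4 and the exocyclic oxygen, and C2-O4 rises to a double bond. The other is the nitrile sulfide `[S-:8][N+:9]#[C:6]c1ccc(C2OCCO2)o1`, an open chain of C6, N9 and S8 with the furan ring on C6. C6-N9 is drawn there as a triple bond. N9 carries a formal positive charge, and S8, bonded to N9 alone, carries a formal negative charge.

All energies are electronic energies in the gas phase; a reaction energy is the difference between the separate, relaxed molecules of the two sides; one set of geometries, optimised at B3LYP-D3(BJ)/def2-SVP, serves both levels.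

This step's reaction energy is 13.1 kcal/mol at B3LYP-D3(BJ)/def2-SVP and 10.9 kcal/mol at B3LYP-D3(BJ)/def2-TZVP: the reaction energy shifts by -2.2 kcal/mol.

Within the class, over 261 counted steps, the shift has its median at -2.9 kcal/mol; -3.2 kcal/mol to -2.2 kcal/mol holds eight of ten; among those counted, this step lies at the upper end of that span.

On a further step of the class, the estimate of the reaction energy at B3LYP-D3(BJ)/def2-TZVP is the value at B3LYP-D3(BJ)/def2-SVP less 2.9 kcal/mol, usually to within 0.7 kcal/mol (how far the span above reaches from its median); the margin is on the shift between the two levels alone, not on how accurate either level is.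

Applied to this step, the rule turns 13.1 kcal/mol into 10.2 kcal/mol (less 2.9 kcal/mol), where B3LYP-D3(BJ)/def2-TZVP gives 10.9 kcal/mol; 0.7 kcal/mol apart, inside the margin.

How often such an estimate holds was counted on some computed cases of the class; for further cases it may hold less often.

B3LYP-D3(BJ)/def2-TZVP puts this step's reaction energy too low: on the same geometries ωB97M-V/def2-TZVP gives +21.7 kcal/mol.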